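The anion `N#Cc1ccc([C:7](=O)[O:8][N-:3][C:2](=O)[CH3:1])cc1` places its formal negative charge on N3. That nitrogen has two neighbours: the carbonyl carbon C2 of an acetyl group and the ester oxygen O8. C2 carries the methyl carbon C1 and a doubly bonded oxygen. O8 is bonded to the carbonyl carbon C7, which sits on a benzene ring with a cyano group para to it. The step as drawn is `N#Cc1ccc([C:7](=O)[O:8][N-:3][C:2](=O)[CH3:1])cc1>>O=[C:2]=[N:3][CH3:1].N#Cc1ccc([C:7](=O)[O-:8])cc1`. As drawn, from left to right, this step is a Lossen rearrangement of an O-acyl hydroxamate anion to an isocyanate and a carboxylate ion. Comparing the two sides, C1-N3 forms, C1-C2 breaks and N3-O8 breaks, and C2-N3 rises to a double bond. The methyl group moves from carbon to nitrogen, and O8 departs as part of a carboxylate ion that still bears the cyano group.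

From these structures one would expect the lone pair on N3 to push out O8 while the methyl group shifts. The forecaster reasoned that the cyano group should help the carboxylate take up the developing charge, which should ease the cleavage of N3-O8. The forecaster judged methyl a poor migrating group, and it reasoned that this should keep the barrier from being trivial. It also expected the surrounding continuum to solvate the charge spreading onto the carboxylate, which should moderate the barrier further. The forecaster thought the whole step should run downhill. It expected a weak nitrogen-oxygen single bond to give way to a stable isocyanate and a well-solvated carboxylate ion. It also expected the increase in the number of molecules to add to that.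

The height of the saddle point is the first question for the numbers. Throughout, energies are given in electronic energy at ωB97M-V/def2-TZVP//B3LYP-D3(BJ)/ma-def2-SVP (with p functions on hydrogen) in a conductor-like polarizable continuum model of water, unless something else is named, and a barrier is counted from the reactant at its lowest located minimum; the geometries were optimised in that medium too. The calculation arrives at a barrier in electronic energy above the reactant at its lowest located minimum at ωB97M-V/def2-TZVP//B3LYP-D3(BJ)/ma-def2-SVP (with p functions on hydrogen) in a conductor-like polarizable continuum model of water that comes to 27.8 kcal/mol. The blind forecast of 23.0 kcal/mol for the barrier in electronic energy above the reactant at its lowest located minimum at ωB97M-V/def2-TZVP//B3LYP-D3(BJ)/ma-def2-SVP (with p functions on hydrogen) in a conductor-like polarizable continuum model of water was 4.8 kcal/mol too low. A further starting point of the count gives a barrier in electronic energy above the minimum at the reactant end of the path at ωB97M-V/def2-TZVP//B3LYP-D3(BJ)/ma-def2-SVP (with p functions on hydrogen) in a conductor-like polarizable continuum model of water that comes to 27.8 kcal/mol.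

The level of theory is the next thing to vary. Keeping the structures of the saddle point and of the minima on both sides as B3LYP-D3(BJ)/ma-def2-SVP (with p functions on hydrogen) gave them, the barrier in electronic energy above the reactant at its lowest located minimum in a conductor-like polarizable continuum model of water is 26.6 kcal/mol at B3LYP-D3(BJ)/ma-def2-SVP (with p functions on hydrogen), 23.2 kcal/mol at B3LYP-D3(BJ)/def2-TZVP, 27.3 kcal/mol at PBE0-D3(BJ)/def2-TZVP and 27.8 kcal/mol at ωB97M-V/def2-TZVP.

The surrounding medium comes last among the variations. Going from the gas phase to a conductor-like polarizable continuum model of water at B3LYP-D3(BJ)/ma-def2-SVP (with p functions on hydrogen), both on the geometries optimised in a conductor-like polarizable continuum model of water, in electronic energy, moves the barrier, counted from the reactant at its lowest located minimum, by 0.8 kcal/mol, which counts as about the same. Next, going from the gas phase to a conductor-like polarizable continuum model of dichloromethane at B3LYP-D3(BJ)/ma-def2-SVP (with p functions on hydrogen), both on the geometries optimised in a conductor-like polarizable continuum model of water, in electronic energy, moves the barrier, counted from the reactant at its lowest located minimum, by 0.9 kcal/mol, which counts as about the same. Then, going from the gas phase to a conductor-like polarizable continuum model of acetonitrile at B3LYP-D3(BJ)/ma-def2-SVP (with p functions on hydrogen), both on the geometries optimised in a conductor-like polarizable continuum model of water, in electronic energy, moves the barrier, counted from the reactant at its lowest located minimum, by 0.8 kcal/mol, which counts as about the same.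

What remains is where the step leads. The step shows a -32.6 kcal/mol reaction energy in electronic energy between the minima at the two ends of the path at ωB97M-V/def2-TZVP//B3LYP-D3(BJ)/ma-def2-SVP (with p functions on hydrogen) in a conductor-like polarizable continuum model of water. It also shows a -37.0 kcal/mol reaction energy in electronic energy between the minima at the two ends of the path at B3LYP-D3(BJ)/ma-def2-SVP (with p functions on hydrogen) in a conductor-like polarizable continuum model of water. The calculation further yields a -28.1 kcal/mol reaction energy in electronic energy between the separate, relaxed molecules of the two sides at ωB97M-V/def2-TZVP//B3LYP-D3(BJ)/ma-def2-SVP (with p functions on hydrogen) in a conductor-like polarizable continuum model of water. The blind forecast of -31.0 kcal/mol for the reaction energy in electronic energy between the separate, relaxed molecules of the two sides at ωB97M-V/def2-TZVP//B3LYP-D3(BJ)/ma-def2-SVP (with p functions on hydrogen) in a conductor-like polarizable continuum model of water was 2.9 kcal/mol too low.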